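Find the ring of atoms in which the bonds change, and keep your eye on it through this reaction: `[CH2:3]=[N+:5]=[N-:4].O=[N+]([O-])/[CH:1]=[CH:7]/C1CC1>>O=[N+]([O-])[C@H:1]1[CH2:3][N:5]=[N:4][C@@H:7]1C1CC1`. At the saddle point the reacting atoms form a ring of five atoms: C3, N5, N4, C7 and C1. Where do those five come from? Three of them are the chain of `[CH2:3]=[N+:5]=[N-:4]`, with C3 as the carbon end, N5 in the centre and N4 as the terminal nitrogen. As drawn, N5 carries a formal positive charge and N4 a formal negative one. The other two are the alkene carbons of `O=[N+]([O-])/[CH:1]=[CH:7]/C1CC1`, and that partner is unsymmetrical: C1 bears the nitro group, C7 bears the cyclopropyl group, and the two groups stand on opposite sides of the double bond.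

So which end goes to which carbon? You can read it off the product, `O=[N+]([O-])[C@H:1]1[CH2:3][N:5]=[N:4][C@@H:7]1C1CC1`. C3 is now bonded to C1, the carbon with the nitro group, and N4 is now bonded to C7, the carbon with the cyclopropyl group. Those are the two new bonds, and both form in the same step. What becomes of the double bonds? C3-N5 drops to a single bond, and C1-C7 drops to a single bond. N5-N4 is drawn double on both sides of the arrow. Does anything break? No: every pair of atoms bonded in the two reactants is still bonded in the product, and no hydrogen moves. C3 keeps its two hydrogens and becomes a ring methylene between C1 and N5. C1 and C7 each keep one hydrogen and are drawn as stereocentres. Count round the drawn product and you get a five-membered ring with one nitrogen-nitrogen double bond. The nitro group and the cyclopropyl group stand on neighbouring ring carbons, and neither has a bond among the changes.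

Energies are electronic, at B3LYP-D3(BJ)/def2-SVP; the barrier is counted from the complex of the two partners; each number in a solvent rests on single points at the gas-phase geometries and is set against the gas phase; 0.5 kcal/mol or less counts as about the same. For this step the calculation gives a barrier of 17.9 kcal/mol in the gas phase. With the conductor-like model, acetonitrile lowers the barrier by 1.5 kcal/mol; toluene lowers it by 0.8 kcal/mol. With SMD, acetonitrile lowers the barrier by 1.8 kcal/mol; toluene lowers it by 0.7 kcal/mol. Which of the two continuum models is used, the conductor-like one or SMD, moves the barrier by no more than 0.5 kcal/mol for either solvent. By charge is meant the IAO charge. The labelled atoms are C3 and N4 at the two ends of the chain, N5 at its centre, and C1 and C7 of the alkene; at them C3-C1 and N4-C7 form, and C3-N5 and C1-C7 each drop to a single bond. Signs aside, the labelled atoms bear 0.29 e less charge at the transition state than at the reactant end of the path. Of every 100 steps computed alike whose labelled atoms bear over 0.10 e less charge, signs aside, at the transition state, acetonitrile in the conductor-like model lowers the barrier in 31, leaves it about the same in 35 and raises it in 34: this step is one of the 31 with the lower barrier; in SMD acetonitrile lowers this step's barrier.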